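The bonds to be made in `COC(=O)[CH:3]=[N+:9]=[N-:8].C/[N:6]=[CH:4]/CC(F)(F)F>>COC(=O)[C@H:3]1[N:9]=[N:8][N:6](C)[C@H:4]1CC(F)(F)F` are C3-C4 and N8-N6, and no bond breaks outright. As drawn, from left to right, this step is a 1,3-dipolar cycloaddition of a diazo compound to an imine. The diazo compound is the methyl ester of diazoacetic acid, and its reacting stretch is the chain of three atoms C3, N9 and N8. C3 carries one hydrogen and the ester group, and it is double-bonded to N9. N9 carries the formal positive charge and is double-bonded in turn to N8, the terminal nitrogen, which carries the formal negative charge. The imine brings two reacting atoms, N6 and C4, joined by a double bond. N6 carries a methyl group. C4 carries one hydrogen and a methylene group, and that methylene bears the trifluoromethyl group. The imine double bond is drawn with the methyl group and the methylene group on opposite sides. The new C3-C4 bond joins the ester-bearing carbon of the diazo compound to the imine carbon. The new N8-N6 bond joins the terminal nitrogen to the imine nitrogen. C3-N9 drops to a single bond, and C4-N6 drops to a single bond. N9-N8 is drawn as a double bond on both sides of the arrow. The ester group, the methyl group on N6 and the trifluoromethyl group stay as drawn. A ring of five atoms is new in the product: C3, N9, N8, N6 and C4. Both formal charges are gone from it, and C3 and C4 are each drawn as stereocentres with a defined configuration. The geometries come from B3LYP-D3(BJ)/def2-SVP; the barriers, electronic energies in the gas phase, count from the separated molecules. This step's barrier reads 19.8 kcal/mol at B3LYP-D3(BJ)/def2-SVP and 23.8 kcal/mol at B3LYP-D3(BJ)/def2-TZVP, a move by +4.0 kcal/mol. The 46 steps of its class computed alike show +3.2 kcal/mol in the median for that change, eight of ten between +2.3 kcal/mol and +4.9 kcal/mol: this step lies inside that span. A next step of this class computed alike: its barrier at B3LYP-D3(BJ)/def2-SVP plus the class's median, give or take 1.7 kcal/mol, is what to expect at B3LYP-D3(BJ)/def2-TZVP: it held in eight of ten or more of these steps. For this step the sum is 23.0 kcal/mol and the barrier at B3LYP-D3(BJ)/def2-TZVP 23.8 kcal/mol: 0.8 kcal/mol apart, within the allowance; with nothing added the two barriers lie 4.0 kcal/mol apart; this step is itself among the 46 steps counted.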